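`C[C-:2]([N+:4](CC#N)=[CH2:3])[CH:5]=[C:10](C)[CH3:9]`

The bonds at issue are H9-C3 and H9-C9, in the reaction `C[C-:2]([N+:4](CC#N)=[CH2:3])[CH:5]=[C:10](C)[CH3:9]>>C/[C:2]([N:4](CC#N)[CH3:3])=[CH:5]/[C:10](C)=[CH2:9]`. H9-C3 forms and H9-C9 breaks: H9 leaves C9, a methyl carbon on C10, and arrives at C3, the methylene carbon on N4. In the same step, C9-C10 rises to a double bond and C5-C2 rises to a double bond, and C10-C5 drops to a single bond and N4-C3 drops to a single bond. The reactant is drawn with a positive charge on N4 and a negative charge on C2, and the product is drawn with neither.

As drawn, from left to right, this step is a [1,6] shift of hydrogen from a methyl group, cis to the dipole on the far carbon of the vinyl group, to the methylene end of a vinyl azomethine ylide, giving an N-methyl-1-aminodiene.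

The saddle point and the minima on both sides were optimised at B3LYP-D3(BJ)/def2-SVP, and each other level in this discussion is a single point on those geometries. Two questions are open. How high is the barrier for carrying H9 from C9 to C3, and what reaction energy goes with it? And how far does each number differ from level to level?

What follows is electronic energy at B3LYP-D3(BJ)/def2-SVP in the gas phase, with each barrier counted from the reactant at its lowest located minimum, wherever nothing else is named. The calculation gives a barrier of 5.6 kcal/mol above the reactant at its lowest located minimum, in electronic energy at B3LYP-D3(BJ)/def2-SVP in the gas phase. For the step as a whole, it returns a reaction energy that comes to -24.0 kcal/mol between the reactant and the product, each at its lowest located minimum, in electronic energy at B3LYP-D3(BJ)/def2-SVP in the gas phase.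

What happens when the basis set alone is exchanged? Here the saddle point shows a barrier of 5.7 kcal/mol above the reactant at its lowest located minimum, in electronic energy at B3LYP-D3(BJ)/6-31G(d)//B3LYP-D3(BJ)/def2-SVP in the gas phase. The same calculation yields a reaction energy that comes to -26.1 kcal/mol between the reactant and the product, each at its lowest located minimum, in electronic energy at B3LYP-D3(BJ)/6-31G(d)//B3LYP-D3(BJ)/def2-SVP in the gas phase. Set against B3LYP-D3(BJ)/def2-SVP, B3LYP-D3(BJ)/6-31G(d)//B3LYP-D3(BJ)/def2-SVP moves the barrier, counted from the reactant at its lowest located minimum, by 0.1 kcal/mol: the two values count as about the same; both barriers are in electronic energy in the gas phase.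

Which figures belong to the functional with its dispersion term taken away? The saddle point here carries a barrier of 6.6 kcal/mol above the reactant at its lowest located minimum, in electronic energy at B3LYP/def2-SVP//B3LYP-D3(BJ)/def2-SVP in the gas phase. The matching energy of the step is a reaction energy that comes to -23.0 kcal/mol between the reactant and the product, each at its lowest located minimum, in electronic energy at B3LYP/def2-SVP//B3LYP-D3(BJ)/def2-SVP in the gas phase.

The same functional on the other basis set comes next. Its single point yields a barrier of 6.7 kcal/mol above the reactant at its lowest located minimum, in electronic energy at B3LYP/6-31G(d)//B3LYP-D3(BJ)/def2-SVP in the gas phase. For the step as a whole, there is a reaction energy that comes to -25.0 kcal/mol between the reactant and the product, each at its lowest located minimum, in electronic energy at B3LYP/6-31G(d)//B3LYP-D3(BJ)/def2-SVP in the gas phase. Set against B3LYP-D3(BJ)/def2-SVP, B3LYP/6-31G(d)//B3LYP-D3(BJ)/def2-SVP raises the barrier, counted from the reactant at its lowest located minimum, by 1.1 kcal/mol; both barriers are in electronic energy in the gas phase.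

Two further functionals remain, and they share a basis set of their own. For the first of them, the saddle point shows a barrier of 9.3 kcal/mol above the reactant at its lowest located minimum, in electronic energy at M06-2X/def2-TZVP//B3LYP-D3(BJ)/def2-SVP in the gas phase. The step itself comes with a reaction energy that comes to -27.3 kcal/mol between the reactant and the product, each at its lowest located minimum, in electronic energy at M06-2X/def2-TZVP//B3LYP-D3(BJ)/def2-SVP in the gas phase. Set against B3LYP-D3(BJ)/def2-SVP, M06-2X/def2-TZVP//B3LYP-D3(BJ)/def2-SVP raises the barrier, counted from the reactant at its lowest located minimum, by 3.7 kcal/mol; both barriers are in electronic energy in the gas phase.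

For the second, a single point on the same structures yields a barrier of 7.6 kcal/mol above the reactant at its lowest located minimum, in electronic energy at ωB97X-D/def2-TZVP//B3LYP-D3(BJ)/def2-SVP in the gas phase. The step itself comes with a reaction energy that comes to -27.8 kcal/mol between the reactant and the product, each at its lowest located minimum, in electronic energy at ωB97X-D/def2-TZVP//B3LYP-D3(BJ)/def2-SVP in the gas phase. Set against B3LYP-D3(BJ)/def2-SVP, ωB97X-D/def2-TZVP//B3LYP-D3(BJ)/def2-SVP raises the barrier, counted from the reactant at its lowest located minimum, by 2.0 kcal/mol; both barriers are in electronic energy in the gas phase.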